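`FC(C(c1s[c:2]([n:6]n1)[NH:3][C:5](=[O:7])[C@:4]1(CC1(Cl)Cl)C)(F)F)(F)F`

The part that moves is C5-N3, the bond joining the carbonyl carbon to the amide nitrogen. Here is the whole molecule: `FC(C(c1s[c:2]([n:6]n1)[NH:3][C:5](=[O:7])[C@:4]1(CC1(Cl)Cl)C)(F)F)(F)F`

No bond forms or breaks: this is a rotation about the bond from carbon to nitrogen in an N-aryl amide. On one side, C5 carries O7 and is bonded to C4, a quaternary carbon bearing a methyl group and belonging to a dichlorocyclopropane ring. On the other, N3 carries H3 and C2, and C2 belongs to a thiadiazole ring with a fluorinated chain at its far side. OrbMol v2 (a neural network potential) gave both geometries and energies.

The forecaster, who had the kind of step, the drawing and a short note on the start and no number, reasoned that the electron-poor ring, made poorer still by the fluorinated chain, competed with the carbonyl for the nitrogen lone pair, leaving C5-N3 a weaker partial double bond than in an ordinary amide. At the transition state, the forecaster thought, the lone pair left the carbonyl but could stay delocalised into the ring, which stabilised the twisted form and lowered the barrier. Against this, the start looked extra stable, with the ring sulfur able to sit near O7 in an attractive contact. The crowded C4 added some strain to the flat amide, which helped a little, and the forecaster settled on a barrier slightly below that of a simple anilide. The end form put H3 beside O7, pushed the ring toward C4 and its chlorines, lost the contact between sulfur and O7 and had a poorer dipole alignment, and the forecaster placed it clearly uphill. At the transition state the axis was pictured stretching to almost a single bond, with ring conjugation keeping the nitrogen fairly flat.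

The measure is gas-phase electronic energy, from the first minimum. The calculation puts a 16.3 kcal/mol barrier on the path. The path was followed from a single initial conformer. The guess for the barrier, 14.5 kcal/mol, turned out 1.8 kcal/mol too low. The end lies 6.5 kcal/mol above the start, leaving a return barrier of 9.8 kcal/mol. For the end minus the start the guess was 6.0 kcal/mol, 0.5 kcal/mol too low.

Now follow the atoms as the turn proceeds. The side of O7 is held by C2 at the outset and by H3 at the finish. At the top the torsion O7-C5-N3-H3 comes to 84°; it is about 180° at the outset and about 5° at the finish. The torsion O7-C5-N3-C2 goes from about 5° at the outset to -58° at the top and to about -155° at the finish. At the top C2 and H3 straddle the carbonyl plane and lean toward O7. At the top C5-N3 is 1.46 Å; it is 1.37 Å at the outset and 1.40 Å at the finish. For the axis at the transition state the forecast stood at 1.44 Å, 0.02 Å too short. The sum of the three bond angles at N3 reads about 350° at the top, against 360° at the outset and 357° at the finish. C5-O7 is 1.21 Å at the outset, 1.19 Å at the top and 1.20 Å at the finish. At the top C5-C4 comes to 1.50 Å; it is 1.51 Å at the outset and 1.51 Å at the finish. OrbMol v2 imitates ωB97M-V with def2-TZVPD. The group joined through N3-C2 turns as well, and the twist about N3-C2 (zero when flat) moves from about 0° through about 35° at the top to about 20°. Just one of the two paths over the top was followed.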